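The bonds to be made in `C/[N:9]=[N+:1](\C)[N-:8]c1ccccc1.Br[C:4]#[CH:3]>>C[N:9]1[N:1](C)[N:8](c2ccccc2)[CH:3]=[C:4]1Br` are N9-C4 and N8-C3, and no bond has to be broken outright. N9-N1 drops to a single bond, and the triple bond C4-C3 of the alkyne becomes the double bond of the product. C4 carries the bromine and C3 the hydrogen; N9 and N1 each carry a methyl group, and N8 carries the phenyl group. The open chain bears a formal positive charge on N1 and a formal negative charge on N8, and the product, a ring of N9, N1, N8, C3 and C4, bears neither.

The step drawn here, read from left to right, is a 1,3-dipolar cycloaddition of an azimine to an alkyne.

The saddle point of this step and the minima on both sides were optimised at B3LYP-D3(BJ)/def2-SVP in the gas phase, and at the saddle point the reacting atoms form a ring of five atoms. Every other level here is a single point on those geometries. How high does the saddle point stand, what energy does the step release, and how far do these numbers differ from level to level?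

Energies are given in electronic energy at B3LYP-D3(BJ)/def2-SVP in the gas phase, unless something else is named, and a barrier is counted from the separated molecules. For the optimised structures, the calculation arrives at a 7.5 kcal/mol barrier in electronic energy above the separated molecules at B3LYP-D3(BJ)/def2-SVP in the gas phase. The energy of the whole step comes out as a -71.4 kcal/mol reaction energy in electronic energy between the separate, relaxed molecules of the two sides at B3LYP-D3(BJ)/def2-SVP in the gas phase.

What happens when the basis set alone is exchanged? Single points on those geometries yield an 11.5 kcal/mol barrier in electronic energy above the separated molecules at B3LYP-D3(BJ)/def2-TZVP//B3LYP-D3(BJ)/def2-SVP in the gas phase. For the whole step they yield a -62.5 kcal/mol reaction energy in electronic energy between the separate, relaxed molecules of the two sides at B3LYP-D3(BJ)/def2-TZVP//B3LYP-D3(BJ)/def2-SVP in the gas phase. Set against B3LYP-D3(BJ)/def2-SVP, B3LYP-D3(BJ)/def2-TZVP//B3LYP-D3(BJ)/def2-SVP raises the barrier, counted from the separated molecules, by 4.0 kcal/mol, both in electronic energy in the gas phase.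

And when the functional is exchanged? On the same geometries the saddle point comes to a 15.7 kcal/mol barrier in electronic energy above the separated molecules at B3LYP/def2-SVP//B3LYP-D3(BJ)/def2-SVP in the gas phase. The whole step stands at a -63.9 kcal/mol reaction energy in electronic energy between the separate, relaxed molecules of the two sides at B3LYP/def2-SVP//B3LYP-D3(BJ)/def2-SVP in the gas phase. Set against B3LYP-D3(BJ)/def2-SVP, B3LYP/def2-SVP//B3LYP-D3(BJ)/def2-SVP raises the barrier, counted from the separated molecules, by 8.2 kcal/mol, both in electronic energy in the gas phase.

One level remains. On those geometries the saddle point stands at a 14.6 kcal/mol barrier in electronic energy above the separated molecules at B3LYP/6-31G(d)//B3LYP-D3(BJ)/def2-SVP in the gas phase. For the whole step, the same geometries yield a -63.6 kcal/mol reaction energy in electronic energy between the separate, relaxed molecules of the two sides at B3LYP/6-31G(d)//B3LYP-D3(BJ)/def2-SVP in the gas phase. Set against B3LYP-D3(BJ)/def2-SVP, B3LYP/6-31G(d)//B3LYP-D3(BJ)/def2-SVP raises the barrier, counted from the separated molecules, by 7.1 kcal/mol, both in electronic energy in the gas phase.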